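The forecaster thought at once of a cycloaddition in which a four-carbon chain meets a carbonyl group. What do the drawings themselves say? Partner A is `[CH2:5]=[CH:3]/[CH:8]=[CH:6]/Cl`, which bears C3, C5, C6 and C8, and partner B is `CC(C)[CH:4]=[O:1]`, which bears O1 and C4. In the product, `CC(C)[C@@H:4]1[CH2:5][CH:3]=[CH:8][C@H:6](Cl)[O:1]1`, the atoms O1, C4, C5, C3, C8 and C6 make up a ring of six, with chlorine on C6 and the isopropyl group on C4. Two bonds form, C5-C4 and C6-O1. The reacting atoms form a ring of six atoms at the saddle point, and its shape is endo.

How would the two new bonds stand at that point? The forecaster reasoned that C5 should be the nucleophilic end of the chain and that C4 should be the electrophilic end of the carbonyl group. It therefore expected the carbon-carbon contact to be the tighter one. The forecaster argued that oxygen would be the slower end of the carbonyl group to bond, and that the lone pair of chlorine could steady positive character on C6 meanwhile. The forecaster thought that the isopropyl group would stretch that contact a little further. The two distances were thus expected to differ strongly.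

How high would the climb be? The forecaster judged that the aldehyde would lack any activation and that the chain would lack any strong enrichment, so it expected a demanding reaction. Where on the path would the saddle point lie? The forecaster assumed a reaction that would release a moderate amount of energy. With one bond expected to be advanced and the other not, it guessed a place in the middle of the path.

What has to be known before any of this can be weighed? The geometry comes to hand soonest. The optimised saddle point has C5-C4 measuring 1.99 Å at the transition state. On this carbon-carbon distance, the forecast of 2.00 Å for C5-C4 is 0.01 Å longer than the calculated value and counts as a hit. And the contact to oxygen? In the same structure one finds C6-O1 measuring 2.06 Å. The forecast of 2.50 Å for C6-O1 is 0.44 Å longer than the calculated value.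

A distance alone does not tell how much bonding there is, and a measure of bonding needs a definition: the charges are IAO charges and the bond orders are of Wiberg's kind, in the IAO basis, at B3LYP-D3(BJ)/def2-SVP. By that measure C5-C4 stands at 50% of its change in bond order at the transition state, and C6-O1 stands at 31% of its change in bond order. How even is the whole event across all six changing bonds? The analysis yields a synchronicity of 0.77 at the transition state. Has charge passed between the two molecules? It has: partner A has given up 0.19 e of charge at the transition state.

Which direction of orbital interaction is open to the pair? As to the frontier orbitals, the gap from the HOMO of partner A to the LUMO of partner B at B3LYP-D3(BJ)/def2-SVP, 5.7 eV, and the gap from the HOMO of partner B to the LUMO of partner A at B3LYP-D3(BJ)/def2-SVP, 5.7 eV, are about the same.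

Now the height, which needs a convention: barriers are counted from the separated molecules; unless something else is named they are given in electronic energy, in the gas phase, at ωB97M-V/def2-TZVP//B3LYP-D3(BJ)/def2-SVP. What lies at the end of the path? The calculation finds a reaction energy in electronic energy between the separate, relaxed molecules of the two sides at ωB97M-V/def2-TZVP//B3LYP-D3(BJ)/def2-SVP in the gas phase that comes to -28.7 kcal/mol. The climb itself comes out as a barrier in electronic energy above the separated molecules at ωB97M-V/def2-TZVP//B3LYP-D3(BJ)/def2-SVP in the gas phase that comes to 25.4 kcal/mol. Against that figure, the blind forecast of 33.0 kcal/mol for the barrier in electronic energy above the separated molecules at ωB97M-V/def2-TZVP//B3LYP-D3(BJ)/def2-SVP in the gas phase lies 7.6 kcal/mol over the calculated value.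

One question is left: where on the path does the saddle point stand? For the new bonds as a pair, on average the two forming bonds stand at 41% of their change in bond order at the transition state. Regarding the position, the blind forecast that the transition state would be central holds: this is a central transition state.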